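Two bonds have to be made in `N#CC[N:9]=[N+:7]=[N-:8].CS[C:2]#[CH:4]>>CS[c:2]1[n:8][n:7][n:9](CC#N)[cH:4]1`: N9-C4 and N8-C2. As drawn, from left to right, this step is a 1,3-dipolar cycloaddition of an azide to an alkyne. The azide `N#CC[N:9]=[N+:7]=[N-:8]` is a chain of three nitrogen atoms. N9 carries the cyanomethyl group, a methylene carbon bearing a cyano group; N7, in the middle, is drawn with a formal positive charge, and N8, at the end, with a formal negative charge. The cyano group takes no part in the drawn change: its carbon-nitrogen triple bond stands in the product as it stands in the azide. The alkyne `CS[C:2]#[CH:4]` has its triple bond between C2 and C4. C2 carries a sulfur atom, which in turn bears a methyl group; C4 carries a single hydrogen atom, so this is a terminal alkyne. The two ends of the azide chain meet the two alkyne carbons, and the pairing as drawn is this: N9, the substituted end, bonds to C4, the carbon with the hydrogen, and N8, the bare end, bonds to C2, the carbon with the sulfur. No bond breaks and no atom is lost. N9-N7 and N7-N8 are drawn double in the azide and C4-C2 triple in the alkyne; in the product each is a bond of the new ring. The product `CS[c:2]1[cH:4][n:9](CC#N)[n:7][n:8]1` has as its new feature a five-membered triazole ring of N9, N7, N8, C2 and C4, in which C2 bears the methylthio group, C4 its hydrogen and N9 the cyanomethyl group. Both barriers are electronic energies in the gas phase, counted from the separated molecules, on geometries from B3LYP-D3(BJ)/def2-SVP. This step's barrier is 20.4 kcal/mol at M06-2X/def2-TZVP and 17.8 kcal/mol at ωB97M-V/def2-TZVP: it moves by -2.6 kcal/mol. Of its class 131 steps are computed alike: for them that move has a median of -2.7 kcal/mol, and eight of ten lie between -3.2 kcal/mol and -2.3 kcal/mol: this step lies inside that span. In eight of ten or more of these steps the class's median, added to the barrier at M06-2X/def2-TZVP, gave the barrier at ωB97M-V/def2-TZVP to within 0.5 kcal/mol: on a next step of the class computed alike allow for that much. On this step itself 20.4 kcal/mol with the median added gives 17.7 kcal/mol, 0.1 kcal/mol from the 17.8 kcal/mol at ωB97M-V/def2-TZVP: within that allowance; taken as it is, the barrier at M06-2X/def2-TZVP misses that at ωB97M-V/def2-TZVP by 2.6 kcal/mol; this step is one of the 131 steps counted.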